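Notes to self on the rearrangement of `C[Si](C)(C)/[CH:8]=[CH:6]\[O:3][CH2:9][CH:4]=[CH2:2]` into `C[Si](C)(C)[C@H:8]([CH2:2][CH:4]=[CH2:9])[CH:6]=[O:3]`.

Start with what the drawing shows. C8 carries the trimethylsilyl group and is doubly bonded to C6. C6 is attached to O3, and O3 is attached to the methylene carbon C9. C9 is bonded to C4, and C4 is doubly bonded to the terminal methylene carbon C2. Reading the chain C8, C6, O3, C9, C4, C2 gives six atoms in a row, with a double bond at each end of the chain and the oxygen in the middle. In the product C8 is still the carbon with the silyl group, but now it is a stereocentre bonded to C2, and C6 has turned into an aldehyde carbon.

The bookkeeping of bonds: C8-C2 forms. O3-C9 breaks. C6-O3 rises to a double bond, and so does C9-C4. C8-C6 drops to a single bond, and C4-C2 drops to a single bond as well. At the transition state the reacting atoms form a ring of six atoms, in a chair shape.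

Questions I want answered as I walk the path. How many stages does the path have? Where along the bond changes does the transition state sit? Do C8-C2 and O3-C9 change together, or one after the other? How high is the barrier?

Two conventions, so that I do not trip over them when I reread this. On energies: unless something else is named, an energy here is an electronic energy at B3LYP-D3(BJ)/def2-SVP in the gas phase, and a barrier is counted from the minimum at the reactant end of the path. On bonding: by bond order is meant the Wiberg bond order in the IAO basis.

On the number of stages, the path runs in one stage.

Now the climb. The things to watch are the gap between the silyl-bearing carbon and the terminal methylene carbon, and the bond from oxygen to its methylene carbon. In the calculation, 24% into the stretch of the path in which the bonds change, the electronic energy at B3LYP-D3(BJ)/def2-SVP in the gas phase stands at 24.5 kcal/mol above the minimum at the reactant end of the path; C8-C2 is 2.52 Å long (bond order 0.15), O3-C9 is 1.75 Å long (0.64).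

Next, the location of the top: the transition state lies at 38% of the stretch of the path in which the bonds change. The height of that top comes out as a barrier of 27.4 kcal/mol in electronic energy above the minimum at the reactant end of the path at B3LYP-D3(BJ)/def2-SVP in the gas phase. A single-point energy on the same geometries gives a barrier of 32.9 kcal/mol in electronic energy above the minimum at the reactant end of the path at ωB97M-V/def2-TZVP//B3LYP-D3(BJ)/def2-SVP in the gas phase.

Past the top, look at the same two contacts again on the product side. The computed path shows that 74% into the stretch of the path in which the bonds change, the electronic energy at B3LYP-D3(BJ)/def2-SVP in the gas phase stands at 13.2 kcal/mol above the minimum at the reactant end of the path; C8-C2 is 1.95 Å long (bond order 0.73), O3-C9 is 2.29 Å long (0.10).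

That leaves the question of sequence, where the two halfway marks are worth writing down. O3-C9 reaches half of its change at 36% of the stretch of the path in which the bonds change. C8-C2 reaches half of its change at 54% of that stretch. As for the sequence, along the path C8-C2 lags behind O3-C9.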